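`CO[C:9]1=[N:1][C@@H:8](c2ccncc2)[CH2:7]1`

You asked: when the group on C8 of this small ring is changed, what happens to the barrier of the ring opening, and which other quantity changes along with it?

The one position that varies is C8, and five groups are tried on it: 4-pyridyl, trimethylsilyl, dimethylcarbamoyl, phenyl and 4-fluorophenyl. Let us go slowly and begin with what the members share. The 4-pyridyl member serves as the model, with the reacting atoms labelled: `CO[C:9]1=[N:1][C@@H:8](c2ccncc2)[CH2:7]1>>CO[C:9](/[N:1]=[CH:8]\c1ccncc1)=[CH2:7]`.

Walk round the ring as drawn. C9 carries the methoxy group and has its double bond to N1; N1 is bonded to C8; C8 is bonded to C7; and C7 is bonded back to C9. Every member starts from a four-membered ring of this kind, with three carbons and one nitrogen. The ring opens at one place: C7-C8 breaks. Three other bonds change their drawn order in the same step: C7-C9 rises to a double bond, N1-C8 rises to a double bond, and C9-N1 drops to a single bond. No bond forms between atoms that were apart, so the product is an open chain of the same atoms, with C7 as a methylene end on C9.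

Now, what differs? The varied group stands directly on C8, one end of the breaking bond, and C8 is bonded to N1 as well. The group therefore stands on a reacting atom in all five members, while the methoxy group on C9 stays the same throughout.

As drawn, the members fall into three groups by the atom that joins the varied group to the ring. In `COC1=N[C@H](c2ccccc2)C1`, `COC1=N[C@H](c2ccc(F)cc2)C1` and `COC1=N[C@@H](c2ccncc2)C1` that atom is a carbon of a six-membered ring. The phenyl member has a ring of carbons only, the 4-fluorophenyl member has fluorine at the ring position opposite the attachment, and the 4-pyridyl member has nitrogen at that position. In `COC1=N[C@H](C(=O)N(C)C)C1` the joining atom is the carbonyl carbon of the dimethylcarbamoyl group. In `COC1=N[C@@H]([Si](C)(C)C)C1` it is silicon, which bears three methyl groups.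

Three questions now stand open. How high is the climb to the transition state in each member? Do these three groups of members stay apart in that climb? And which other quantity changes from member to member along with it?

One convention comes in at this point: what follows is electronic energy at ωB97M-V/def2-TZVP on geometries from B3LYP-D3(BJ)/def2-SVP in the gas phase wherever nothing else is named, with each barrier counted from the reactant at its lowest located minimum. For the ring opening, in rising order of the barrier in electronic energy above the reactant at its lowest located minimum at ωB97M-V/def2-TZVP//B3LYP-D3(BJ)/def2-SVP in the gas phase: the trimethylsilyl member, 37.2 kcal/mol; the dimethylcarbamoyl member, 40.8 kcal/mol; the phenyl member, 42.2 kcal/mol, and the 4-pyridyl member, 42.3 kcal/mol, and the 4-fluorophenyl member, 42.5 kcal/mol, about the same. The series covers a range of 5.3 kcal/mol between the lowest and the highest value of the barrier in electronic energy above the reactant at its lowest located minimum at ωB97M-V/def2-TZVP//B3LYP-D3(BJ)/def2-SVP in the gas phase in the series.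

Take the other quantities one at a time, beginning with the two ends of the reaction, the ring and the open chain. Where does the open chain lie relative to the ring? In rising order of the reaction energy in electronic energy between the separate, relaxed molecules of the two sides at ωB97M-V/def2-TZVP//B3LYP-D3(BJ)/def2-SVP in the gas phase: the 4-fluorophenyl member, 7.9 kcal/mol, and the phenyl member, 8.0 kcal/mol, and the trimethylsilyl member, 8.0 kcal/mol, about the same; the 4-pyridyl member, 9.7 kcal/mol, and the dimethylcarbamoyl member, 10.7 kcal/mol, about the same.

Does the reaction energy go along with the barrier here?

Among the five members, in two of the four pairs that differ in both, the lower barrier in electronic energy above the reactant at its lowest located minimum at ωB97M-V/def2-TZVP//B3LYP-D3(BJ)/def2-SVP in the gas phase goes with the lower reaction energy between the separate, relaxed molecules of the two sides, in the other two with the higher: the two do not go one way together; in three further pairs the barrier differs though the reaction energy does not.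

Now to the transition state itself, with one convention for what comes next: bond orders are Wiberg bond orders in the IAO basis and charges are IAO charges, at B3LYP-D3(BJ)/def2-SVP. Where does that point stand on the path? The transition state is central in all five members.

How far apart are C7 and C8 at that point? The optimised structures show C7-C8 at 2.18 Å at the transition state of the dimethylcarbamoyl member and C7-C8 at 2.19 Å at the transition state of the trimethylsilyl member. Among the three members with a six-membered ring on C8, the calculation has C7-C8 at 2.22 Å at the transition state of the 4-pyridyl member, C7-C8 at 2.23 Å at the transition state of the phenyl member and C7-C8 at 2.23 Å at the transition state of the 4-fluorophenyl member.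

Does that distance go along with the barrier here?

Among the five members, in every pair that differs in both, the lower barrier in electronic energy above the reactant at its lowest located minimum at ωB97M-V/def2-TZVP//B3LYP-D3(BJ)/def2-SVP in the gas phase goes with the shorter C7-C8 distance at the transition state; in two further pairs the barrier differs though that distance does not.

Now the charges at the two ends of the breaking bond, beginning at C7. At this atom the computed values are -0.36 e on C7 at the transition state of the dimethylcarbamoyl member, -0.37 e on C7 at the transition state of the 4-pyridyl member and -0.38 e on C7 at the transition state of the phenyl member. The two remaining members show -0.39 e on C7 at the transition state of the 4-fluorophenyl member and -0.39 e on C7 at the transition state of the trimethylsilyl member. At C8, the atom that carries the varied group, in rising order of the charge on C8 at the transition state: the trimethylsilyl member, -0.20 e; the dimethylcarbamoyl member, 0.01 e; the 4-pyridyl member, 0.07 e, and the 4-fluorophenyl member, 0.08 e, and the phenyl member, 0.08 e, about the same.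

Does the charge on C8 go along with the barrier here?

Among the five members, in every pair that differs in both, the lower barrier in electronic energy above the reactant at its lowest located minimum at ωB97M-V/def2-TZVP//B3LYP-D3(BJ)/def2-SVP in the gas phase goes with the more negative charge on C8 at the transition state.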